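`CC(=O)[C:2](C)=[N+:5]=[N-:3].COC(=O)C[C:7]#[C:9]C`

One position varies in this series: the group on C7 of the alkyne partner, tried as (methoxycarbonyl)methyl, isopropyl, acetoxymethyl, 3-pyridyl and 2-pyridyl. The other partner is the same diazo ketone throughout, `CC(=O)C(C)=[N+]=[N-]`, and C9 carries a methyl group in every member. The (methoxycarbonyl)methyl member, with its reacting atoms labelled, is `CC(=O)[C:2](C)=[N+:5]=[N-:3].COC(=O)C[C:7]#[C:9]C>>COC(=O)C[C:7]1=[C:9](C)[C@@:2](C)(C(C)=O)[N:5]=[N:3]1`. Two bonds form, C2-C9 and N3-C7, and the atoms C2, N5, N3, C7 and C9 make up a ring of five atoms at the transition state of every member. In the product C2-N5 drops to a single bond, and C9-C7, drawn triple in the alkyne, is a double bond within the ring.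

The group that varies is bonded directly to C7, a reacting atom, and it stays outside the new ring. As drawn, the members fall into three sets. In (methoxycarbonyl)methyl and acetoxymethyl a methylene carbon links C7 to an ester group, through the carbonyl carbon of that group in the former and through its single-bonded oxygen in the latter. In isopropyl a branched carbon, bearing two methyl groups and one hydrogen, stands on C7. In 3-pyridyl and 2-pyridyl a carbon of a pyridine ring stands on C7; the ring nitrogen is bonded to that carbon in 2-pyridyl and separated from it by one carbon in 3-pyridyl.

How high is the climb to the ring for these members? For all energies that now enter, unless something else is named, barriers are counted from the separated molecules and given in electronic energy, in the gas phase, at ωB97M-V/def2-TZVP//B3LYP-D3(BJ)/def2-SVP. Taking a pair from two different sets, the barrier in electronic energy above the separated molecules at ωB97M-V/def2-TZVP//B3LYP-D3(BJ)/def2-SVP in the gas phase for the (methoxycarbonyl)methyl member, 15.6 kcal/mol, is lower than that for the isopropyl member, 17.8 kcal/mol. In a second such pair, the barrier in electronic energy above the separated molecules at ωB97M-V/def2-TZVP//B3LYP-D3(BJ)/def2-SVP in the gas phase for the 3-pyridyl member, 18.0 kcal/mol, is higher than that for the acetoxymethyl member, 15.8 kcal/mol. The 2-pyridyl ring on C7 comes with a 16.7 kcal/mol barrier in electronic energy above the separated molecules at ωB97M-V/def2-TZVP//B3LYP-D3(BJ)/def2-SVP in the gas phase for the 2-pyridyl member. The five members span a range of 2.4 kcal/mol between the lowest and the highest value of the barrier in electronic energy above the separated molecules at ωB97M-V/def2-TZVP//B3LYP-D3(BJ)/def2-SVP in the gas phase in the series.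

How far have the two new bonds come at the transition state? By bond order is meant the Wiberg bond order in the IAO basis, by charge the IAO charge, at B3LYP-D3(BJ)/def2-SVP. The transition state is early in all five members. For the two members with a pyridine ring, on average the two forming bonds stand at 29% of their change in bond order at the transition state of the 2-pyridyl member, and on average the two forming bonds stand at 27% of their change in bond order at the transition state of the 3-pyridyl member. How evenly do the two bonds change across the series? In rising order of the synchronicity at the transition state: the 2-pyridyl member, 0.87; the 3-pyridyl member, 0.94, and the acetoxymethyl member, 0.98, and the isopropyl member, 0.98, and the (methoxycarbonyl)methyl member, 0.99, about the same. At the transition state of the isopropyl member, N3-C7 and C2-C9 are about equally far along.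

Which other quantity changes from member to member along with the barrier? The reaction energy is the one to take up now: in rising order of the reaction energy in electronic energy between the separate, relaxed molecules of the two sides at ωB97M-V/def2-TZVP//B3LYP-D3(BJ)/def2-SVP in the gas phase: the 2-pyridyl member, -53.3 kcal/mol, and the (methoxycarbonyl)methyl member, -53.2 kcal/mol, about the same; the acetoxymethyl member, -52.1 kcal/mol; the isopropyl member, -50.9 kcal/mol; the 3-pyridyl member, -49.7 kcal/mol. Does the reaction energy go along with the barrier here?

Among the five members, in every pair that differs in both, the lower barrier in electronic energy above the separated molecules at ωB97M-V/def2-TZVP//B3LYP-D3(BJ)/def2-SVP in the gas phase goes with the lower reaction energy between the separate, relaxed molecules of the two sides; in one further pair the barrier differs though the reaction energy does not.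

The next quantity is a distance: in rising order of the length of N3-C7 at the transition state: the (methoxycarbonyl)methyl member, 2.17 Å, and the acetoxymethyl member, 2.18 Å, and the isopropyl member, 2.18 Å, about the same; the 3-pyridyl member, 2.23 Å, and the 2-pyridyl member, 2.25 Å, about the same. Does this distance go along with the barrier?

Among the five members, in three of the four pairs that differ in both, the lower barrier in electronic energy above the separated molecules at ωB97M-V/def2-TZVP//B3LYP-D3(BJ)/def2-SVP in the gas phase goes with the shorter N3-C7 distance at the transition state, in the other one with the longer; in three further pairs the barrier differs though that distance does not.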